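`Nc1c(O)c[cH:3][nH:6]1`

Three atoms make up the ring in which the bonds change at the saddle point: C3, N6 and H3. C3 and N6 are neighbours in the five-membered ring of `Nc1[nH:6][cH:3]cc1O`, and H3 passes from the one to the other.

What does the step do to the structure? In the labelled reactant `Nc1c(O)c[cH:3][nH:6]1`, C3 carries H3, and N6 already carries a hydrogen of its own. C3-H3 breaks and N6-H3 forms. In the product `NC1=C(O)C=[C-:3][NH2+:6]1` the nitrogen bears two hydrogens and a positive formal charge, while C3 has no hydrogen left and bears a negative formal charge. The amino group and the hydroxy group stay on their ring carbons, away from the three reacting atoms. The whole step reads `Nc1c(O)c[cH:3][nH:6]1>>NC1=C(O)C=[C-:3][NH2+:6]1`.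

How high is the saddle point of such a shift between two adjacent atoms? An energy needs its convention, and what follows is electronic energy at B3LYP-D3(BJ)/def2-SVP in the gas phase wherever nothing else is named, with each barrier counted from the minimum at the reactant end of the path. The saddle point and the minima on both sides of it were optimised at that level, and every other level is a single point on those geometries. For the climb the calculation gives a barrier of 87.5 kcal/mol in electronic energy above the minimum at the reactant end of the path at B3LYP-D3(BJ)/def2-SVP in the gas phase.

Where does the product minimum lie? The calculation gives a reaction energy of 74.2 kcal/mol in electronic energy between the minima at the two ends of the path at B3LYP-D3(BJ)/def2-SVP in the gas phase.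

What happens to the numbers when the dispersion term is taken out of the same functional, with the same basis set? The calculation then gives a barrier of 87.9 kcal/mol in electronic energy above the minimum at the reactant end of the path at B3LYP/def2-SVP//B3LYP-D3(BJ)/def2-SVP in the gas phase. For the product side it gives a reaction energy of 74.7 kcal/mol in electronic energy between the minima at the two ends of the path at B3LYP/def2-SVP//B3LYP-D3(BJ)/def2-SVP in the gas phase. As for the term itself, at B3LYP-D3(BJ)/def2-SVP, in electronic energy, the D3(BJ) dispersion term moves the barrier, counted from the minimum at the reactant end of the path, by 0.4 kcal/mol, which counts as about the same.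

What does the other functional, with its other basis set, make of this saddle point? Here the calculation gives a barrier of 84.7 kcal/mol in electronic energy above the minimum at the reactant end of the path at ωB97M-V/def2-TZVP//B3LYP-D3(BJ)/def2-SVP in the gas phase. For the step as a whole it gives a reaction energy of 69.4 kcal/mol in electronic energy between the minima at the two ends of the path at ωB97M-V/def2-TZVP//B3LYP-D3(BJ)/def2-SVP in the gas phase.

How does that barrier stand against the one at the geometry's own level? By the calculation, going from B3LYP-D3(BJ)/def2-SVP to ωB97M-V/def2-TZVP//B3LYP-D3(BJ)/def2-SVP, in electronic energy in the gas phase, lowers the barrier, counted from the minimum at the reactant end of the path, by 2.8 kcal/mol.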